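Student: When two molecules of fluoroketene join to give the lactone, what happens to the bonds along the way, and how high is the hill?

Tutor: Let us begin with what the drawings show. The two partners are the same molecule, `O=C=CF`, but they use different atoms. In the one written `O=[C:8]=[CH:2]F`, C2 is the outer carbon of the cumulated system; it carries a fluorine and a hydrogen, and its neighbour C8 is the carbonyl carbon with its own oxygen. In the other, written `FC=[C:7]=[O:9]`, the reacting atoms are the carbonyl carbon C7 and its oxygen O9, and the fluorine sits on the carbon next to C7, which takes no part in the ring. The product is `O=[C:8]1[C@@H:2](F)/[C:7](=C\F)[O:9]1`.

Reading the product against the reactants, two bonds form. C2-C7 is a new bond between two carbons, and C8-O9 is a new bond between carbon and oxygen. C2-C8 drops to a single bond, and C7-O9 drops to a single bond as well. The product ring has four members, namely C8, C2, C7 and O9. The carbonyl oxygen on C8 stays outside the ring, and so does the fluorinated double bond on C7. C2 becomes a stereocentre that still bears its fluorine.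

That leaves us with questions that the drawings cannot settle. Where on the path does the transition state lie? How high is it? Do the two new bonds close side by side, or one after the other?

Two conventions are needed for what comes. On the energies, barriers are counted from the complex of the two partners; unless something else is named they are given in electronic energy, in the gas phase, at B3LYP-D3(BJ)/def2-SVP. On the electronic bookkeeping, the charges are IAO charges and the bond orders are of Wiberg's kind, in the IAO basis.

Now walk along the path from the reactant end. The place to stop is the top of the energy profile, and what to look at there is the pair of distances C2-C7 and C8-O9, each with its bond order. In the calculation, at 28% of the stretch of the path in which the bonds change the electronic energy at B3LYP-D3(BJ)/def2-SVP in the gas phase is 10.1 kcal/mol above the complex of the two partners, with C2-C7 at 1.92 Å (bond order 0.43), C8-O9 at 2.56 Å (0.10). As for the saddle point, the transition state lies at 28% of the stretch of the path in which the bonds change. The climb comes out as a barrier of 10.1 kcal/mol in electronic energy above the complex of the two partners at B3LYP-D3(BJ)/def2-SVP in the gas phase. Single-point energies on the same geometries give a barrier of 10.6 kcal/mol in electronic energy above the complex of the two partners at ωB97M-V/def2-TZVP//B3LYP-D3(BJ)/def2-SVP in the gas phase.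

Past the top, keep your eye on the same two contacts, and above all on the carbon-oxygen one that has to close the ring. Where do the atoms stand on the product side of the path, and what is the energy there? The computed path shows that at 76% of the stretch of the path in which the bonds change the electronic energy at B3LYP-D3(BJ)/def2-SVP in the gas phase is 15.3 kcal/mol below the complex of the two partners, with C2-C7 at 1.52 Å (bond order 0.91), C8-O9 at 1.69 Å (0.66).

Compare the two stops for yourself, bond by bond. That brings us to your remaining question, the sequence of the two ring-forming bonds. Taking the whole path, along the path C8-O9 lags behind C2-C7.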